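`O=[C:3]([N:8]=[N+:2]=[N-:4])[CH2:5]COc1ccccc1>>[N:4]#[N:2].O=[C:3]=[N:8][CH2:5]COc1ccccc1`

`COC(=O)CC[CH2:5][C:3](=O)[N:8]=[N+:2]=[N-:4]>>COC(=O)CC[CH2:5][N:8]=[C:3]=O.[N:2]#[N:4]`

The pair shown is made of two reactions of a single class: from left to right as drawn, a Curtius rearrangement each time.

Swap one group and the phenoxy member becomes the (methoxycarbonyl)methyl member: the chain ends in a phenoxy group in one and in a (methoxycarbonyl)methyl group in the other. On the left-hand side of each arrow stands a single molecule, an acyl azide, in which C3 carries the carbonyl oxygen, the methylene carbon C5 and the azide chain N8, N2, N4. On the right-hand side stand two molecules: dinitrogen, made of N2 and N4, and an isocyanate, with N8 between C3 and C5. The bond changes are the same in both members. C5-N8 is new on the right-hand side. C5-C3 and N8-N2 are gone. C3-N8 rises to a double bond. N2-N4, drawn double on the left-hand side, is drawn triple on the right-hand side. The changed group touches none of these atoms. In both members it stands on the carbon bonded to C5, one carbon away from the atoms whose bonds change. On the left-hand side the chain reads group, that carbon, C5, C3; on the right-hand side it reads group, that carbon, C5, N8, inside the isocyanate.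

Neither the kind of energy nor the level changes: each number is an electronic reaction energy at B3LYP-D3(BJ)/def2-SVP; lower means more negative or less positive, and a lower member is named only where the two differ by more than 1.0 kcal/mol; either member's reaction energy is a difference between the separate, relaxed molecules of the two sides: right-hand side less left-hand side; the same structures, those optimised in the gas phase, are used in both media.

In the gas phase the reaction energy of the phenoxy member is -45.3 kcal/mol and that of the (methoxycarbonyl)methyl member -43.1 kcal/mol: a difference of 2.2 kcal/mol, and the phenoxy member lies lower.

Taken in a conductor-like polarizable continuum model of acetonitrile, the reaction energy is -44.3 kcal/mol in the phenoxy member's case and -43.5 kcal/mol in the (methoxycarbonyl)methyl member's; neither is named as the lower, since 0.8 kcal/mol is too close to call.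

The (methoxycarbonyl)methyl member's reaction energy less the phenoxy member's equals the energy of an exchange on paper, in which the (methoxycarbonyl)methyl member's reaction runs forwards and the phenoxy member's backwards.

The shifts from the gas phase to the conductor-like model of acetonitrile are +1.0 kcal/mol (the phenoxy member) and -0.4 kcal/mol (the (methoxycarbonyl)methyl member); the difference reads +2.2 kcal/mol in the gas phase and +0.8 kcal/mol in the conductor-like model of acetonitrile and so changes by 1.4 kcal/mol.

For this class the count runs over 297 pairs, which draw on 203 reactions: the median shift of a reaction energy is 0.6 kcal/mol in size, the median change of a difference 0.4 kcal/mol; eight in ten differences change by 0.9 kcal/mol or less; of 148 pairs with a lower member in the gas phase, that member is still the lower in the conductor-like model of acetonitrile in 124, the other one in none, and the call is too close in 24; this pair is part of that count.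

On a further pair from this class, the difference in the gas phase is kept as the estimate in the conductor-like model of acetonitrile, with 0.9 kcal/mol either way covering eight cases out of ten; of the 148 ranked pairs the ranking survives in 124; one reaction energy alone shifts by 0.6 kcal/mol in the median, more than the 0.4 kcal/mol of a difference but short of double; the accuracy of the continuum model is not what these counts test.

This pair: a change of 1.4 kcal/mol in the difference, outside the 0.9 kcal/mol that covers eight pairs in ten; and a ranking is possible in the gas phase (the phenoxy member lower) but not in the conductor-like model of acetonitrile.

How often such an estimate holds was counted on some computed cases of the class; for further cases it may hold less often.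

On the same geometries the more reliable ωB97M-V/def2-TZVP gives gas-phase reaction energies of -54.4 kcal/mol for the phenoxy member and -51.0 kcal/mol for the (methoxycarbonyl)methyl member. In acetonitrile, by the same solvent shifts as above, they become -53.4 kcal/mol for the phenoxy member and -51.4 kcal/mol for the (methoxycarbonyl)methyl member, so there the phenoxy member has the lower reaction energy.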